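The drawing to read is `O=C1CC[N+:5](=[CH2:3])[N-:4]1.C[C:7]#[C:8]c1ccoc1>>C[C:7]1=[C:8](c2ccoc2)[N:4]2C(=O)CC[N:5]2[CH2:3]1`. The step drawn here, read from left to right, is a 1,3-dipolar cycloaddition of an azomethine imine to an alkyne. Start with what sits on the reacting atoms. The azomethine imine `[CH2:3]=[N+:5]1CCC(=O)[N-:4]1` is built on a five-membered ring of N4, N5, two methylene carbons and a carbonyl carbon. N4 carries the negative formal charge and is bonded directly to the carbonyl carbon. N5 carries the positive formal charge and is bonded to N4, to a ring methylene carbon and, by a double bond, to C3. C3 is a methylene carbon outside the ring. The alkyne `C[C:7]#[C:8]c1ccoc1` has a methyl group on C7 and a furan ring on C8, attached through a ring carbon that is not bonded to the ring oxygen. Two bonds form: C3-C7 joins the outer methylene carbon to the methyl-bearing alkyne carbon, and N4-C8 joins the negatively charged nitrogen to the furan-bearing alkyne carbon. C3-N5 drops to a single bond, and the triple bond C7-C8 becomes a double bond. The product has a new five-membered ring of C3, C7, C8, N4 and N5, which shares the nitrogen-nitrogen bond with the original ring. N4 and N5 carry no formal charge in it. The two barriers are taken from the separated molecules; one level serves throughout, B3LYP-D3(BJ)/def2-SVP in the gas phase, for geometries and harmonic frequencies too; in this class two molecules meet at the saddle point. The energy that vibrations keep at absolute zero, the zero-point energy, differs between starting point and saddle point: that difference is added to the electronic barrier. The electronic barrier of this step, 5.9 kcal/mol, becomes 7.2 kcal/mol with zero-point energy: the correction amounts to +1.3 kcal/mol. With 392 of the class's steps counted the median correction is +1.0 kcal/mol; four in five range from +0.7 kcal/mol to +1.4 kcal/mol; the step told here lies inside that range. For a further step of the class: its electronic barrier plus 1.0 kcal/mol, margin 0.4 kcal/mol: enough in at least four of five counted steps. The rule's answer for this step is 6.9 kcal/mol, the calculated barrier 7.2 kcal/mol; they part by 0.3 kcal/mol: inside the margin.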